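`c1ccc(C[N:6]=[N+:9]=[N-:2])cc1.C[C:8]1=[CH:5]C1>>C[C@@:8]12C[C@@H:5]1[N:6](Cc1ccccc1)[N:9]=[N:2]2`

`CC[N:6]=[N+:9]=[N-:2].C[C:8]1=[CH:5]C1>>CC[N:6]1[N:9]=[N:2][C@:8]2(C)C[C@H:5]12`

Read from left to right, both reactions drawn here are of one class: each is a 1,3-dipolar cycloaddition of an azide to an alkene.

One group is all that differs between the two structures: on N6 the benzyl member carries a benzyl group, the ethyl member an ethyl group. In both, the atom bonded to N6 is a methylene carbon, which bears a phenyl ring in the benzyl member and a methyl group in the ethyl member. Each azide is a chain of three nitrogens, N6, N9 and N2, with a positive formal charge drawn on N9 and a negative one on N2. The partner is the same in both members: a three-membered carbon ring with a double bond between C8 and C5, a methyl group on C8, a hydrogen on C5 and a methylene as the third ring atom. Two bonds form, N6-C5 and N2-C8. C5-C8 drops to a single bond, N6-N9 drops to a single bond, and no bond breaks as drawn. The changed group sits directly on N6, an atom that gains a bond. Each product is a neutral bicycle: a five-membered ring of N6, N9, N2, C8 and C5, with a double bond between N9 and N2, shares the C5-C8 bond with the three-membered ring. The methyl group stays on C8 and the changed group on N6.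

Electronic energy and the level B3LYP-D3(BJ)/def2-SVP hold for every barrier here; at 1.0 kcal/mol or less a gap counts as too close to call; either member's barrier starts from the separated molecules; both media are asked on one set of geometries, optimised in the gas phase.

In the gas phase one finds a barrier of 9.0 kcal/mol for the benzyl member and of 10.5 kcal/mol for the ethyl member: the benzyl member has the lower one, by 1.5 kcal/mol.

The benzyl member comes to a barrier of 9.7 kcal/mol in a conductor-like polarizable continuum model of toluene, the ethyl member to one of 11.2 kcal/mol; the gap is 1.5 kcal/mol, and the lower barrier is the benzyl member's.

From the gas phase to the conductor-like model of toluene the benzyl member's barrier moves by +0.7 kcal/mol and the ethyl member's by +0.7 kcal/mol: taken as the ethyl member's barrier less the benzyl member's, the gap is +1.5 kcal/mol before the change and after, no move to the tenth.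

Among 490 counted pairs that 505 reactions of the class form, a gap moves by 0.3 kcal/mol in the median where a barrier moves by 0.8 kcal/mol (sizes alone), and by 0.6 kcal/mol or less in eight pairs of ten; among the 278 pairs with a called gap in the gas phase the order is the same in the conductor-like model of toluene for 253, the other way round for none and too close to call for 25; this pair is one of those counted.

With a further pair of the class in view, what the gap is in the gas phase serves as the estimate in the conductor-like model of toluene, and 0.6 kcal/mol is what eight of ten keep within; a single barrier is another matter: its median move, 0.8 kcal/mol, is at least twice the gap's, 0.3 kcal/mol; what is counted is how the change of medium carries through a pair, not the error of the continuum model.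

With 0.0 kcal/mol, the move of this pair's gap lies within the 0.6 kcal/mol that eight of ten keep; the benzyl member has the lower barrier in the gas phase and in the conductor-like model of toluene alike: the order holds.

How often such an estimate holds was counted on some computed cases of the class; for further cases it may hold less often.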